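`N#CC/[CH:3]=[CH:9]/[CH2:8][O:4][CH:7]=[CH2:2]>>N#CC[C@@H:3]([CH2:2][CH:7]=[O:4])[CH:9]=[CH2:8]`

`Clc1ccccc1/[CH:3]=[CH:9]/[CH2:8][O:4][CH:7]=[CH2:2]>>Clc1ccccc1[C@H:3]([CH2:2][CH:7]=[O:4])[CH:9]=[CH2:8]`

One class holds both reactions shown: taken from left to right as drawn, either one is a Claisen-type [3,3]-sigmatropic rearrangement of an allyl vinyl or allyl aryl ether, sulfide or amine.

Both the cyanomethyl member and the 2-chlorophenyl member have the same six-atom chain on the left-hand side: C2, C7, O4, C8, C9 and C3 in that order, with a double bond at each end and O4 as the ether oxygen. On the right-hand side of each stands an aldehyde with C7 as its carbonyl carbon, joined through C2 to C3, and C3 also carries a vinyl group made up of C9 and C8. C2-C3 forms and O4-C8 breaks. C7-O4 rises to a double bond, and C8-C9 rises to a double bond. C2-C7 drops to a single bond, and C9-C3 drops to a single bond. The one group that is changed stands on C3, an atom whose bonds change, on the left-hand side and on the right-hand side alike. In the cyanomethyl member it is a methylene carbon on C3 that bears the cyano group, which sits one atom further off. In the 2-chlorophenyl member a carbon of a six-membered ring is bonded to C3, and the chlorine sits on the ring carbon next to that one.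

A difference of 1.0 kcal/mol or less is too close to call; above that, the lower reaction energy is the more negative or less positive one; only the level changes; the reaction energies stay electronic and in the gas phase; a reaction energy is, for both members, the difference between the reactant and the product, each at its lowest located minimum, left-hand side subtracted from right-hand side; reactants and products keep the structures optimised at B3LYP-D3(BJ)/def2-SVP, at whichever level their energy is computed.

At M06-2X/def2-TZVP the reaction energy of the cyanomethyl member is -15.4 kcal/mol and that of the 2-chlorophenyl member -11.9 kcal/mol: a difference of 3.5 kcal/mol, and the cyanomethyl member lies lower.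

The cyanomethyl member has a reaction energy of -18.1 kcal/mol at ωB97M-V/def2-TZVP, the 2-chlorophenyl member one of -15.0 kcal/mol: the cyanomethyl member is lower in reaction energy by 3.1 kcal/mol.

On paper, the 2-chlorophenyl member's reaction forwards and the cyanomethyl member's backwards add up to an exchange, whose energy is the 2-chlorophenyl member's reaction energy less the cyanomethyl member's.

On going from M06-2X/def2-TZVP to ωB97M-V/def2-TZVP the reaction energy of the cyanomethyl member shifts by -2.7 kcal/mol, the one of the 2-chlorophenyl member by -3.1 kcal/mol; the difference between the two changes by 0.4 kcal/mol, from +3.5 kcal/mol to +3.1 kcal/mol.

From 1,490 reactions of this class 1,459 pairs were formed and counted: by size, reaction energies shift by 2.6 kcal/mol in the median and differences change by 0.3 kcal/mol; eight in ten differences change by no more than 0.5 kcal/mol; ranking is possible at M06-2X/def2-TZVP for 1,037 pairs: at ωB97M-V/def2-TZVP the ranking comes out the same in 982, opposite in none, too close to call in 55; this pair was itself counted.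

For one more pair from the class, the difference at M06-2X/def2-TZVP is kept as the estimate at ωB97M-V/def2-TZVP, with 0.5 kcal/mol either way covering eight cases out of ten; the lower member stays the lower in 982 of 1,037 pairs that can be ranked; for a single reaction energy the median shift is 2.6 kcal/mol, two times the difference's 0.3 kcal/mol or more; the counts compare one setting with the other and give no verdict on either level.

For this pair the rule is off by 0.4 kcal/mol, a miss within the 0.5 kcal/mol that covers eight pairs in ten; the ranking is the same both times: the cyanomethyl member lies lower at M06-2X/def2-TZVP and at ωB97M-V/def2-TZVP.

How often such an estimate holds was counted on some computed cases of the class; for further cases it may hold less often.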